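`C[S@@:1](=[O:6])[CH2:5][CH2:9]c1ccccc1F`

I read this one the way I read any substrate, starting with what hangs on the reacting atoms. S1 is a sulfoxide sulfur: it carries a methyl group, the oxygen O6 and the methylene carbon C5. C5 is joined to C9, the next carbon along the chain. C9 carries the hydrogen H9 and a benzene ring with a fluorine on the ring carbon next to the point of attachment. O6 and H9 therefore stand at the two ends of a short chain that runs through S1, C5 and C9.

The step as drawn is `C[S@@:1](=[O:6])[CH2:5][CH2:9]c1ccccc1F>>C[S:1][OH:6].Fc1ccccc1[CH:9]=[CH2:5]`. The step drawn here, read from left to right, is a sulfoxide syn elimination. Read from the drawing, one bond forms and two break: H9-O6 forms, H9-C9 breaks and C5-S1 breaks. C9-C5 rises to a double bond, and S1-O6 drops to a single bond. On the right stand two molecules: `C[S:1][OH:6]`, with the former H9 on O6 and O6 still on S1, and the alkene `[CH2:5]=[CH:9]c1ccccc1F`, with the ring still on C9. The methyl group on S1 stays in place on both sides of the arrow, and so does the fluorine on its ring. What the drawing leaves open is where the transition state lies and how the two bonds at H9 move against each other.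

The level is B3LYP-D3(BJ)/def2-SVP in the gas phase and the energies are given in electronic energy, unless something else is named; a barrier is counted from the minimum at the reactant end of the path. Bond orders are Wiberg bond orders in the IAO basis and charges are IAO charges.

Now the path. Watch H9, O6, C9 and the pair C5 and S1: at 25% of the stretch of the path in which the bonds change the electronic energy at B3LYP-D3(BJ)/def2-SVP in the gas phase is 14.4 kcal/mol above the minimum at the reactant end of the path, with H9-O6 at 1.66 Å (bond order 0.13), H9-C9 at 1.13 Å (0.77), C5-S1 at 2.19 Å (0.69).

The path has a single stage. Where does the transition state lie? The transition state comes at 44% of the stretch of the path in which the bonds change. How far have the bond changes come at that point? Judged by how far the bond changes have come at the transition state, 49% on average (under 40% early, over 60% late), the transition state is central; the per cent of the stretch says where it lies on the way, which is another measure. And how high is it? The climb comes out as a barrier of 22.2 kcal/mol in electronic energy above the minimum at the reactant end of the path at B3LYP-D3(BJ)/def2-SVP in the gas phase. Beside it stands a barrier of 32.8 kcal/mol in electronic energy above the minimum at the reactant end of the path at ωB97M-V/def2-TZVP//B3LYP-D3(BJ)/def2-SVP in the gas phase.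

Do H9-C9 and H9-O6 change together, or one after the other? Along the path H9-C9 and H9-O6 change together. And which of the two has come further at the transition state? At the transition state, H9-C9 and H9-O6 are about equally far along.

Past the transition state, look again at H9 on O6 and at the pair C5 and S1: at 77% of the stretch of the path in which the bonds change the electronic energy at B3LYP-D3(BJ)/def2-SVP in the gas phase is 9.4 kcal/mol above the minimum at the reactant end of the path, with H9-O6 at 0.99 Å (bond order 0.78), H9-C9 at 1.86 Å (0.08), C5-S1 at 2.61 Å (0.15).

At 77% of that stretch the path is not yet at its end: the energy there lies 8.3 kcal/mol above the minimum at the product end of the path. The whole step has a 1.1 kcal/mol reaction energy in electronic energy between the minima at the two ends of the path at B3LYP-D3(BJ)/def2-SVP in the gas phase. The def2-SVP basis is too small for the bonds of oxidised sulfur. With the geometries unchanged, a better level, ωB97M-V/def2-TZVP, gives this step a reaction energy of +10.9 kcal/mol.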